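`CC[S:8]Cc1ccco1.C[C:5](=[O:1])[O:3][OH:2]`

The sulfur S8 of `CCSCc1ccco1` carries an ethyl group on one side and, on the other, a methylene group that leads to a furan ring. In the partner `C[C:5](=[O:1])[O:3][OH:2]`, C5 bears a methyl group, the carbonyl oxygen O1 and the oxygen O3, and O3 is joined to O2, which carries H2. The step as drawn is `CC[S:8]Cc1ccco1.C[C:5](=[O:1])[O:3][OH:2]>>CC[S@@:8](Cc1ccco1)=[O:2].C[C:5]([OH:1])=[O:3]`. Two bonds form, S8-O2 and H2-O1, and two break, O2-H2 and O2-O3.

The step drawn here, read from left to right, is an oxidation of a sulfide or thiophene at sulfur by a peracid. The barrier is computed for the neutral sulfide and the neutral peracid in the gas phase, so it gives no rate, and this step alone does not show how a sulfide compares with its sulfoxide.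

What might be inferred from these structures alone? The forecaster reasoned that both groups on the sulfur were alkyl substituents, so the sulfur should be a good nucleophile. The forecaster judged that the furan ring could not conjugate with the sulfur lone pair. The forecaster reasoned that the methyl group on C5 would release electrons and would leave O2 no special electrophilic character. The forecaster concluded that the barrier should sit in the middle of the range for such oxidations. The gas phase was expected to offer no solvent to stabilize the polarized transition state. For the overall change, the forecaster reasoned that a fragile oxygen-oxygen single bond would give way to a strong and polarized sulfur-oxygen bond. The acid fragment would keep its carbonyl and would simply move a hydrogen from one oxygen to another. That exchange was expected to be strongly exothermic.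

For the energies that follow, unless something else is named, barriers are counted from the separated molecules and given in electronic energy, in the gas phase, at ωB97M-V/def2-TZVP//B3LYP-D3(BJ)/def2-SVP. The calculation gives the saddle point a barrier of 14.8 kcal/mol at ωB97M-V/def2-TZVP//B3LYP-D3(BJ)/def2-SVP in the gas phase, in electronic energy, above the separated molecules. The blind forecast of 15.0 kcal/mol for the barrier in electronic energy above the separated molecules at ωB97M-V/def2-TZVP//B3LYP-D3(BJ)/def2-SVP in the gas phase lies 0.2 kcal/mol over the calculated value and counts as a hit.

This figure is one of several for the same saddle point. Zero-point energy brings us to a barrier of 14.7 kcal/mol at ωB97M-V/def2-TZVP//B3LYP-D3(BJ)/def2-SVP in the gas phase, in electronic energy with zero-point energy, above the separated molecules. The next kind of energy yields a barrier of 14.8 kcal/mol at ωB97M-V/def2-TZVP//B3LYP-D3(BJ)/def2-SVP in the gas phase, in enthalpy, above the separated molecules. The free energy of activation is the free-energy difference between the saddle point and the starting state, the quantity that transition-state theory relates to a rate constant. The harmonic treatment yields a barrier of 26.4 kcal/mol at ωB97M-V/def2-TZVP//B3LYP-D3(BJ)/def2-SVP in the gas phase, in free energy (harmonic, 1 atm), above the separated molecules. Treating the low modes separately yields a barrier of 27.6 kcal/mol at ωB97M-V/def2-TZVP//B3LYP-D3(BJ)/def2-SVP in the gas phase, in free energy (low modes after Grimme, 1 atm), above the separated molecules. A change of standard state then yields a barrier of 24.5 kcal/mol at ωB97M-V/def2-TZVP//B3LYP-D3(BJ)/def2-SVP in the gas phase, in free energy (harmonic, 1 M), above the separated molecules. The same change applied to the treated low modes yields a barrier of 25.7 kcal/mol at ωB97M-V/def2-TZVP//B3LYP-D3(BJ)/def2-SVP in the gas phase, in free energy (low modes after Grimme, 1 M), above the separated molecules.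

The count may also begin at the minimum at the reactant end of the path. That starting point gives a barrier of 22.0 kcal/mol at ωB97M-V/def2-TZVP//B3LYP-D3(BJ)/def2-SVP in the gas phase, in electronic energy, above the complex of the two partners. In free energy, the same starting point gives a barrier of 21.3 kcal/mol at ωB97M-V/def2-TZVP//B3LYP-D3(BJ)/def2-SVP in the gas phase, in free energy (low modes after Grimme, 1 M), above the complex of the two partners. Counted from the complex of the two partners the barrier in electronic energy at B3LYP-D3(BJ)/def2-SVP in the gas phase is 12.5 kcal/mol higher than counted from the separated molecules. The depth of the complex is no sharp number here: in a double-zeta basis close partners borrow each other's basis functions, and that lowers both the complex and the transition state by a few kcal/mol against the separated molecules.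

Where does the step lead? The path ends with a reaction energy of -52.0 kcal/mol at ωB97M-V/def2-TZVP//B3LYP-D3(BJ)/def2-SVP in the gas phase, in electronic energy, between the minima at the two ends of the path. The geometry level assigns it a reaction energy of -41.7 kcal/mol at B3LYP-D3(BJ)/def2-SVP in the gas phase, in electronic energy, between the minima at the two ends of the path. The two sides show a reaction energy of -45.0 kcal/mol at ωB97M-V/def2-TZVP//B3LYP-D3(BJ)/def2-SVP in the gas phase, in electronic energy, between the separate, relaxed molecules of the two sides. The blind forecast of -55.0 kcal/mol for the reaction energy in electronic energy between the separate, relaxed molecules of the two sides at ωB97M-V/def2-TZVP//B3LYP-D3(BJ)/def2-SVP in the gas phase lies 10.0 kcal/mol under the calculated value.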